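`C[CH2:7][OH:8].FC(F)(F)c1cccc([N:1]=[CH2:2])c1`

In the alcohol, C7 carries a methyl group, two hydrogens, one of them H7, and the oxygen O8, and O8 carries H8. In the imine, N1 stands on a benzene ring with a trifluoromethyl group meta to N1, and C2 is a methylene end double-bonded to N1. The reaction as drawn is `C[CH2:7][OH:8].FC(F)(F)c1cccc([N:1]=[CH2:2])c1>>C[CH:7]=[O:8].FC(F)(F)c1cccc([NH:1][CH3:2])c1`. The step drawn here, read from left to right, is an uncatalysed transfer of two hydrogens from an alcohol to an imine. H7 moves from C7 to C2 and H8 moves from O8 to N1: H7-C2 and H8-N1 form, while H7-C7 and O8-H8 break. C7-O8 rises to a double bond, and C2-N1 drops to a single bond.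

The saddle point of this step and the minima on both sides were optimised at B3LYP-D3(BJ)/def2-SVP in the gas phase; every other level here is a single point on those geometries. How high is the barrier at each level, what reaction energy does each level give, and how far do the numbers differ from level to level? Unless something else is named, an energy here is an electronic energy at B3LYP-D3(BJ)/def2-SVP in the gas phase and a barrier is counted from the separated molecules. The calculation finds a barrier that comes to 15.6 kcal/mol above the separated molecules, in electronic energy at B3LYP-D3(BJ)/def2-SVP in the gas phase.

Taken one functional after another, and one basis set after another, the single points open with a barrier that comes to 21.1 kcal/mol above the separated molecules, in electronic energy at B3LYP/def2-SVP//B3LYP-D3(BJ)/def2-SVP in the gas phase. The next single point brings a barrier that comes to 13.7 kcal/mol above the separated molecules, in electronic energy at PBE0-D3(BJ)/def2-SVP//B3LYP-D3(BJ)/def2-SVP in the gas phase. The following level gives a barrier that comes to 18.6 kcal/mol above the separated molecules, in electronic energy at PBE0-D3(BJ)/def2-TZVP//B3LYP-D3(BJ)/def2-SVP in the gas phase. After that comes a barrier that comes to 25.1 kcal/mol above the separated molecules, in electronic energy at ωB97X-D/def2-TZVP//B3LYP-D3(BJ)/def2-SVP in the gas phase. The series closes with a barrier that comes to 27.0 kcal/mol above the separated molecules, in electronic energy at ωB97M-V/def2-TZVP//B3LYP-D3(BJ)/def2-SVP in the gas phase.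

Now the reaction energies. The geometry's own level gives a reaction energy of -15.7 kcal/mol between the separate, relaxed molecules of the two sides, in electronic energy at B3LYP-D3(BJ)/def2-SVP in the gas phase. In the same order as before, the series of single points starts with a reaction energy of -15.5 kcal/mol between the separate, relaxed molecules of the two sides, in electronic energy at B3LYP/def2-SVP//B3LYP-D3(BJ)/def2-SVP in the gas phase. Next stands a reaction energy of -16.6 kcal/mol between the separate, relaxed molecules of the two sides, in electronic energy at PBE0-D3(BJ)/def2-SVP//B3LYP-D3(BJ)/def2-SVP in the gas phase. The following entry is a reaction energy of -13.9 kcal/mol between the separate, relaxed molecules of the two sides, in electronic energy at PBE0-D3(BJ)/def2-TZVP//B3LYP-D3(BJ)/def2-SVP in the gas phase. After that comes a reaction energy of -14.2 kcal/mol between the separate, relaxed molecules of the two sides, in electronic energy at ωB97X-D/def2-TZVP//B3LYP-D3(BJ)/def2-SVP in the gas phase. The series ends with a reaction energy of -12.8 kcal/mol between the separate, relaxed molecules of the two sides, in electronic energy at ωB97M-V/def2-TZVP//B3LYP-D3(BJ)/def2-SVP in the gas phase.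

How far does each single point stand from the geometry's own level in the barrier? Set against B3LYP-D3(BJ)/def2-SVP, B3LYP/def2-SVP//B3LYP-D3(BJ)/def2-SVP raises the barrier, counted from the separated molecules, by 5.5 kcal/mol; both barriers are in electronic energy in the gas phase. Next in the series, set against B3LYP-D3(BJ)/def2-SVP, PBE0-D3(BJ)/def2-SVP//B3LYP-D3(BJ)/def2-SVP lowers the barrier, counted from the separated molecules, by 1.9 kcal/mol; both barriers are in electronic energy in the gas phase. For the following level, set against B3LYP-D3(BJ)/def2-SVP, PBE0-D3(BJ)/def2-TZVP//B3LYP-D3(BJ)/def2-SVP raises the barrier, counted from the separated molecules, by 3.0 kcal/mol; both barriers are in electronic energy in the gas phase. Then, set against B3LYP-D3(BJ)/def2-SVP, ωB97X-D/def2-TZVP//B3LYP-D3(BJ)/def2-SVP raises the barrier, counted from the separated molecules, by 9.5 kcal/mol; both barriers are in electronic energy in the gas phase. Finally, set against B3LYP-D3(BJ)/def2-SVP, ωB97M-V/def2-TZVP//B3LYP-D3(BJ)/def2-SVP raises the barrier, counted from the separated molecules, by 11.4 kcal/mol; both barriers are in electronic energy in the gas phase.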